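Start with what sits around the reacting atoms in `Clc1cccc(-c2cccc[n:7]2)c1.[CH2:6]1[O:3][O:1]1>>Clc1cccc(-c2cccc[n+:7]2[O-:3])c1.[CH2:6]=[O:1]`. N7 is the ring nitrogen of a pyridine, and the ring carbon next to it carries a chlorophenyl ring. The partner is a three-membered ring of one carbon and two oxygens. C6 is its methylene carbon, and O1 and O3 are its oxygens. As drawn, from left to right, this step is an oxidation of a pyridine at nitrogen to its N-oxide by a dioxirane. Which bonds must change? N7-O3 forms, O3-O1 breaks, O3-C6 breaks, and O1-C6 rises to a double bond.

What would you forecast from the drawing alone? From the structures one would expect a low barrier. The forecaster reasoned that the oxygen-oxygen bond was weak and that N7 was a good nucleophile. The forecaster judged that the aryl ring and its chlorine should push the barrier up only slightly. One would also expect the step to run strongly downhill. The forecaster reasoned that a strong carbon-oxygen double bond should replace a weak oxygen-oxygen bond and a carbon-oxygen single bond.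

How high is the climb in the calculation? One convention comes before any number: unless the sentence names something else, read every energy as electronic energy at ωB97M-V/def2-TZVP on geometries from B3LYP-D3(BJ)/def2-SVP in the gas phase and every barrier as measured from the separated molecules. The calculation gives a barrier of 20.3 kcal/mol at ωB97M-V/def2-TZVP//B3LYP-D3(BJ)/def2-SVP in the gas phase, in electronic energy, above the separated molecules. As for the height, the blind forecast of 12.0 kcal/mol for the barrier in electronic energy above the separated molecules at ωB97M-V/def2-TZVP//B3LYP-D3(BJ)/def2-SVP in the gas phase lies 8.3 kcal/mol under the calculated value.

Now take the kinds of energy in turn, starting from that bare figure. Next comes a barrier of 20.4 kcal/mol at ωB97M-V/def2-TZVP//B3LYP-D3(BJ)/def2-SVP in the gas phase, in electronic energy with zero-point energy, above the separated molecules. Then you meet a barrier of 20.3 kcal/mol at ωB97M-V/def2-TZVP//B3LYP-D3(BJ)/def2-SVP in the gas phase, in enthalpy, above the separated molecules.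

What is the free energy of activation? It is the climb to the transition state that enters the rate in transition state theory. The first such value is a barrier of 32.1 kcal/mol at ωB97M-V/def2-TZVP//B3LYP-D3(BJ)/def2-SVP in the gas phase, in free energy (harmonic, 1 atm), above the separated molecules. Change the treatment of the low modes and you arrive at a barrier of 32.5 kcal/mol at ωB97M-V/def2-TZVP//B3LYP-D3(BJ)/def2-SVP in the gas phase, in free energy (low modes after Grimme, 1 atm), above the separated molecules. Change the standard state instead and you reach a barrier of 30.2 kcal/mol at ωB97M-V/def2-TZVP//B3LYP-D3(BJ)/def2-SVP in the gas phase, in free energy (harmonic, 1 M), above the separated molecules. Make both changes and the count stands at a barrier of 30.7 kcal/mol at ωB97M-V/def2-TZVP//B3LYP-D3(BJ)/def2-SVP in the gas phase, in free energy (low modes after Grimme, 1 M), above the separated molecules.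

From where do you count? So far every barrier has started at the separated molecules. The two partners also form a complex, and that minimum at the reactant end of the path is a second starting point. From there the calculation has a barrier of 25.6 kcal/mol at ωB97M-V/def2-TZVP//B3LYP-D3(BJ)/def2-SVP in the gas phase, in electronic energy, above the complex of the two partners. Counted from the complex of the two partners the barrier in electronic energy at B3LYP-D3(BJ)/def2-SVP in the gas phase is 6.9 kcal/mol higher than counted from the separated molecules. The depth of the complex is no sharp number here: in a double-zeta basis close partners borrow each other's basis functions, and that lowers both the complex and the transition state by a few kcal/mol against the separated molecules. Stay with the complex and the free-energy count gives a barrier of 26.9 kcal/mol at ωB97M-V/def2-TZVP//B3LYP-D3(BJ)/def2-SVP in the gas phase, in free energy (harmonic, 1 M), above the complex of the two partners.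

Where does the step lead? The path shows a -26.2 kcal/mol reaction energy at ωB97M-V/def2-TZVP//B3LYP-D3(BJ)/def2-SVP in the gas phase, in electronic energy, between the minima at the two ends of the path. The geometry level shows a -32.3 kcal/mol reaction energy at B3LYP-D3(BJ)/def2-SVP in the gas phase, in electronic energy, between the minima at the two ends of the path. The step also has a -25.3 kcal/mol reaction energy at ωB97M-V/def2-TZVP//B3LYP-D3(BJ)/def2-SVP in the gas phase, in electronic energy, between the separate, relaxed molecules of the two sides. The blind forecast of -52.0 kcal/mol for the reaction energy in electronic energy between the separate, relaxed molecules of the two sides at ωB97M-V/def2-TZVP//B3LYP-D3(BJ)/def2-SVP in the gas phase lies 26.7 kcal/mol under the calculated value.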